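Which bonds have to be made and broken in `C1CC[CH:7]=[N+:9]([O-:8])C1.COC(=O)[C:2]#[N:1]>>COC(=O)[C:2]1=[N:1][C@@H:7]2CCCC[N:9]2[O:8]1`, and what barrier comes with them?

Two bonds have to be made, C7-N1 and O8-C2, and no bond between the reacting atoms has to break outright. The step drawn here, read from left to right, is a 1,3-dipolar cycloaddition of a nitrone to a nitrile.

Let us take the two molecules one at a time. The nitrone `C1CC[CH:7]=[N+:9]([O-:8])C1` is a six-membered ring of N9, C7 and four methylene groups. C7 carries one hydrogen and is joined to N9 by a double bond. N9 bears a formal positive charge and, outside the ring, it holds O8, which bears a formal negative charge. C7, N9 and O8 make a chain of three atoms, and its two ends, C7 and O8, are the atoms that take up the new bonds.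

The nitrile `COC(=O)[C:2]#[N:1]` is an open chain. A methyl ester group stands on C2, and C2 is joined to N1 by a triple bond. N1 carries nothing else.

Now pair the ends: C7 takes N1, and O8 takes C2. C7-N1 forms and C7-N9 drops to a single bond. O8-C2 forms and N1-C2 drops to a double bond. O8-N9 is drawn as a single bond on both sides of the arrow.

What is new in `COC(=O)[C:2]1=[N:1][C@@H:7]2CCCC[N:9]2[O:8]1` is a five-membered ring of C2, N1, C7, N9 and O8, which shares C7-N9 with the six-membered ring. C2 now bears O8 beside its ester group, C7 is a stereocentre drawn in one configuration, and N9 and O8 carry no formal charge.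

The geometries come from B3LYP-D3(BJ)/def2-SVP; the barriers, electronic energies in the gas phase, count from the separated molecules. This step's barrier is 4.4 kcal/mol at B3LYP-D3(BJ)/def2-SVP and 8.5 kcal/mol at B3LYP-D3(BJ)/def2-TZVP: it moves by +4.1 kcal/mol. For that change the class's median is +4.9 kcal/mol over 49 steps computed alike; eight of ten lie between +4.1 kcal/mol and +5.5 kcal/mol; this step lies at the lower edge of that span. What to allow for on a next step of this class computed alike: 0.8 kcal/mol around the barrier at B3LYP-D3(BJ)/def2-SVP with the class's median added, as in eight of ten or more of these steps. For this step the sum is 9.3 kcal/mol and the barrier at B3LYP-D3(BJ)/def2-TZVP 8.5 kcal/mol: 0.8 kcal/mol apart, within the allowance; taken as it is, the barrier at B3LYP-D3(BJ)/def2-SVP misses that at B3LYP-D3(BJ)/def2-TZVP by 4.1 kcal/mol; this step is itself among the 49 steps counted.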